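The forecaster saw the drawn structures, the bonds that change, and the method to be used. It saw no energy, no length and no bond order. The reactant is `C=[C:4]=[C:2](C)[N:8]=[O:6]`, an allene whose substituted end C2 carries a methyl group and a nitroso group. The product is `C=[C:4]1[O:6][N:8]=[C:2]1C`, a ring of four atoms made of C4, O6, N8 and C2, with a methylene group left outside the ring on C4.

What must happen can be read off these two drawings. C4-O6 forms, and that closes the ring. C2-C4 drops to a single bond. C2-N8 rises to a double bond. N8-O6 drops to a single bond. The chain from C4 through C2 and N8 to O6 is a run of four atoms whose two ends join. The other double bond of the allene, toward the terminal methylene, is drawn unchanged on both sides.

How high would the barrier be? The forecaster reasoned that the ring being made is small and contains a single bond between nitrogen and oxygen, so that the product should gain only a limited stabilisation. It expected the driving force to come from trading a cumulated allene and a weak nitroso double bond for an ordinary alkene and an imine. On the other side, the forecaster argued that the two ends of the chain are already kept near each other, so that bringing them into contact should cost little. It thought that the heteroatoms at one end would make the reshuffling of electrons easier than in a chain of carbon atoms alone. It also expected the central allene carbon to bend readily toward oxygen. The methyl group was thought to help only slightly. From this balance the forecaster inferred its value for the barrier.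

Where on the path would the saddle point lie? The forecaster reasoned that a limited driving force should put the transition state in the middle of the path. It guessed the length of the new bond to oxygen from the separation it pictured at the start and at the end.

Now to the computed geometry. The reacting atoms form a ring of four atoms at the saddle point, which has a single imaginary frequency of 683i cm-1, and the path runs in one stage. The optimised saddle point has C4-O6 at 2.03 Å at the transition state, against C4-O6 at 1.39 Å at the product end of the path. On this distance, the blind forecast of 1.95 Å for C4-O6 at the transition state is 0.08 Å shorter than the calculated value and counts as a hit.

How far have the bonds come at that point? A convention is needed here: by bond order is meant the Wiberg bond order in the IAO basis, by charge the IAO charge, at B3LYP-D3(BJ)/def2-SVP. The new bond shows a bond order of 0.48 for C4-O6 at the transition state, and C4-O6 has covered 42% of the way to its product bond order. Around the ring the calculation finds a bond order of 1.34 for C2-C4, a bond order of 1.41 for C2-N8 and a bond order of 1.44 for N8-O6. The charges at the two joining ends can be set beside their starting values. Carbon goes from 0.06 e on C4 at the reactant end of the path to 0.15 e on C4 at the transition state. Oxygen goes from -0.24 e on O6 at the reactant end of the path to -0.28 e on O6 at the transition state. As for the place of the saddle point on the path, the blind forecast that the transition state would be central holds: this is a central transition state.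

The energies remain, and their convention comes with them: energies are given in electronic energy at M06-2X/def2-TZVP//B3LYP-D3(BJ)/def2-SVP in the gas phase, unless something else is named, and a barrier is counted from the minimum at the reactant end of the path. Ring closure comes with a reaction energy of -18.9 kcal/mol in electronic energy between the minima at the two ends of the path at M06-2X/def2-TZVP//B3LYP-D3(BJ)/def2-SVP in the gas phase. The climb depends on the functional. One single-point treatment yields a 25.5 kcal/mol barrier in electronic energy above the minimum at the reactant end of the path at ωB97M-V/def2-TZVP//B3LYP-D3(BJ)/def2-SVP in the gas phase. The geometry's own method has a 23.6 kcal/mol barrier in electronic energy above the minimum at the reactant end of the path at B3LYP-D3(BJ)/def2-SVP in the gas phase. The value to be judged is a 28.7 kcal/mol barrier in electronic energy above the minimum at the reactant end of the path at M06-2X/def2-TZVP//B3LYP-D3(BJ)/def2-SVP in the gas phase. The blind forecast of 24.0 kcal/mol for the barrier in electronic energy above the minimum at the reactant end of the path at M06-2X/def2-TZVP//B3LYP-D3(BJ)/def2-SVP in the gas phase lies 4.7 kcal/mol under the calculated value.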